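`O=C1CC[N+:2](=[CH2:3])[N-:8]1.CCC[CH:7]=[CH2:9]`

The left side shows a five-membered ring holding two adjacent nitrogens and a carbonyl group. The carbonyl carbon sits next to N8, which carries the negative charge, while N2 carries the positive charge and a bare methylene, C3, through a double bond. The partner is a terminal alkene with a propyl chain on C7 and two hydrogens on C9. The whole change runs `O=C1CC[N+:2](=[CH2:3])[N-:8]1.CCC[CH:7]=[CH2:9]>>CCC[C@@H:7]1[CH2:3][N:2]2CCC(=O)[N:8]2[CH2:9]1`. As drawn, from left to right, this step is a 1,3-dipolar cycloaddition of an azomethine imine to an alkene. C3-C7 and N8-C9 form in the same step. C3-N2 drops to a single bond and C7-C9 drops to a single bond. The product as drawn holds two five-membered rings sharing both ring nitrogens.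

The forecaster reasoned that the carbonyl group would pull electron density off N8 and raise the barrier. The forecaster expected a barrier near the middle of the range for this dipole meeting a plain terminal alkene. The forecaster reasoned that two new sigma bonds and the loss of charge separation would release energy, and that the fused pair of rings would take some of it back.

Here the level is ωB97M-V/def2-TZVP//B3LYP-D3(BJ)/def2-SVP in the gas phase, energies are told in electronic energy and a barrier is measured from the separated molecules, save where something else is named. The exo transition state carries a barrier that comes to 10.9 kcal/mol in electronic energy above the separated molecules at ωB97M-V/def2-TZVP//B3LYP-D3(BJ)/def2-SVP in the gas phase. For the height of this climb, the blind forecast of 17.0 kcal/mol for the barrier in electronic energy above the separated molecules at ωB97M-V/def2-TZVP//B3LYP-D3(BJ)/def2-SVP in the gas phase came out 6.1 kcal/mol too high.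

Next comes a barrier that comes to 12.5 kcal/mol in electronic energy with zero-point energy above the separated molecules at ωB97M-V/def2-TZVP//B3LYP-D3(BJ)/def2-SVP in the gas phase. The enthalpy of activation is the heat content of the saddle point minus that of the separated molecules, with zero-point and thermal energy counted in. For this step the calculation has a barrier that comes to 11.8 kcal/mol in enthalpy above the separated molecules at ωB97M-V/def2-TZVP//B3LYP-D3(BJ)/def2-SVP in the gas phase. Moving to free energy gives a barrier that comes to 25.9 kcal/mol in free energy (harmonic, 1 atm) above the separated molecules at ωB97M-V/def2-TZVP//B3LYP-D3(BJ)/def2-SVP in the gas phase. Handling the low modes separately leads to a barrier that comes to 26.1 kcal/mol in free energy (low modes after Grimme, 1 atm) above the separated molecules at ωB97M-V/def2-TZVP//B3LYP-D3(BJ)/def2-SVP in the gas phase. A change of standard state gives a barrier that comes to 24.0 kcal/mol in free energy (harmonic, 1 M) above the separated molecules at ωB97M-V/def2-TZVP//B3LYP-D3(BJ)/def2-SVP in the gas phase. The same change with the low modes handled separately gives a barrier that comes to 24.2 kcal/mol in free energy (low modes after Grimme, 1 M) above the separated molecules at ωB97M-V/def2-TZVP//B3LYP-D3(BJ)/def2-SVP in the gas phase.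

On the choice of method, keeping the structures of the saddle point and of the minima on both sides as B3LYP-D3(BJ)/def2-SVP gave them, the barrier in electronic energy above the separated molecules in the gas phase is 6.7 kcal/mol at B3LYP-D3(BJ)/def2-SVP, 13.9 kcal/mol at B3LYP/6-31G(d), 10.8 kcal/mol at B3LYP-D3(BJ)/def2-TZVP, 10.3 kcal/mol at ωB97X-D/6-311+G(d,p) and 10.9 kcal/mol at ωB97M-V/def2-TZVP. Taken one by one, with B3LYP-D3(BJ)/def2-SVP as the reference, B3LYP/6-31G(d)//B3LYP-D3(BJ)/def2-SVP gives a barrier, counted from the separated molecules, that is 7.2 kcal/mol higher, in electronic energy in the gas phase. In the next comparison, with B3LYP-D3(BJ)/def2-SVP as the reference, B3LYP-D3(BJ)/def2-TZVP//B3LYP-D3(BJ)/def2-SVP gives a barrier, counted from the separated molecules, that is 4.1 kcal/mol higher, in electronic energy in the gas phase. Lastly, with B3LYP-D3(BJ)/def2-SVP as the reference, ωB97X-D/6-311+G(d,p)//B3LYP-D3(BJ)/def2-SVP gives a barrier, counted from the separated molecules, that is 3.6 kcal/mol higher, in electronic energy in the gas phase.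

The continuum solvent models come last: at B3LYP-D3(BJ)/def2-SVP, in electronic energy, a conductor-like polarizable continuum model of acetonitrile in place of the gas phase raises the barrier, counted from the separated molecules, by 3.9 kcal/mol, and at B3LYP-D3(BJ)/def2-SVP, in electronic energy, the SMD (solvation model based on density) continuum model of acetonitrile in place of the gas phase raises the barrier, counted from the separated molecules, by 3.2 kcal/mol. The second solvent goes the same way: at B3LYP-D3(BJ)/def2-SVP, in electronic energy, a conductor-like polarizable continuum model of toluene in place of the gas phase raises the barrier, counted from the separated molecules, by 2.0 kcal/mol, and at B3LYP-D3(BJ)/def2-SVP, in electronic energy, the SMD (solvation model based on density) continuum model of toluene in place of the gas phase raises the barrier, counted from the separated molecules, by 1.5 kcal/mol.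

The step delivers a reaction energy of -38.8 kcal/mol in electronic energy between the minima at the two ends of the path at ωB97M-V/def2-TZVP//B3LYP-D3(BJ)/def2-SVP in the gas phase. The calculation also has a reaction energy of -35.1 kcal/mol in electronic energy between the minima at the two ends of the path at B3LYP-D3(BJ)/def2-SVP in the gas phase. The product side ends with a reaction energy of -45.2 kcal/mol in electronic energy between the separate, relaxed molecules of the two sides at ωB97M-V/def2-TZVP//B3LYP-D3(BJ)/def2-SVP in the gas phase. The blind forecast of -39.0 kcal/mol for the reaction energy in electronic energy between the separate, relaxed molecules of the two sides at ωB97M-V/def2-TZVP//B3LYP-D3(BJ)/def2-SVP in the gas phase came out 6.2 kcal/mol too high.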